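`c1cc([S@:4]([CH2:8][CH:9]=[CH2:2])=[O:6])co1`

The ring in which the bonds change holds five atoms at the saddle point, S4, O6, C2, C9 and C8, and the step that passes through it is `c1cc([S@:4]([CH2:8][CH:9]=[CH2:2])=[O:6])co1>>c1cc([S:4][O:6][CH2:2][CH:9]=[CH2:8])co1`.

Which bonds must change? In the reactant, S4 stands between a five-membered oxygen ring and an allyl chain. It also bears O6 as a double-bonded oxygen. The chain is attached through its methylene end C8, and C9 and C2 make up the double bond at its other end. In the product, O6 stands between S4 and C2, and C8 is the terminal alkene carbon. Reading across the arrow, C2-O6 forms and C8-S4 breaks. C9-C8 rises to a double bond, C2-C9 drops to a single bond, and S4-O6 drops to a single bond.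

The step drawn here, read from left to right, is a [2,3]-sigmatropic rearrangement of an allylic sulfoxide or selenoxide (the Mislow-Evans type).

Where do the structures come from? The saddle point and the minima on both sides were optimised at B3LYP-D3(BJ)/def2-SVP in gas phase, and every other level is a single point on those geometries. Three questions remain open. What does each other level do to the barrier? How high is the barrier at each level? What is the reaction energy at each?

Unless the sentence names something else, read every energy as electronic energy at B3LYP-D3(BJ)/def2-SVP in the gas phase and every barrier as measured from the reactant at its lowest located minimum.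

Take the shifts first, each counted from the geometry's own level. The first change of level touches the basis set alone. Going from B3LYP-D3(BJ)/def2-SVP to B3LYP-D3(BJ)/def2-TZVP//B3LYP-D3(BJ)/def2-SVP, in electronic energy in the gas phase, raises the barrier, counted from the reactant at its lowest located minimum, by 6.2 kcal/mol. The next two levels change the functional as well as the basis set. Going from B3LYP-D3(BJ)/def2-SVP to M06-2X/def2-TZVP//B3LYP-D3(BJ)/def2-SVP, in electronic energy in the gas phase, raises the barrier, counted from the reactant at its lowest located minimum, by 11.7 kcal/mol. Going from B3LYP-D3(BJ)/def2-SVP to ωB97M-V/def2-TZVP//B3LYP-D3(BJ)/def2-SVP, in electronic energy in the gas phase, raises the barrier, counted from the reactant at its lowest located minimum, by 12.6 kcal/mol. The remaining two levels share one functional and differ from each other in basis set. Going from B3LYP-D3(BJ)/def2-SVP to ωB97X-D/6-311+G(d,p)//B3LYP-D3(BJ)/def2-SVP, in electronic energy in the gas phase, raises the barrier, counted from the reactant at its lowest located minimum, by 8.2 kcal/mol. Going from B3LYP-D3(BJ)/def2-SVP to ωB97X-D/def2-TZVP//B3LYP-D3(BJ)/def2-SVP, in electronic energy in the gas phase, raises the barrier, counted from the reactant at its lowest located minimum, by 13.0 kcal/mol.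

How high, then, is the barrier itself at each of these levels? Level after level on the same structures (the saddle point and the minima on both sides, from B3LYP-D3(BJ)/def2-SVP), the barrier in electronic energy above the reactant at its lowest located minimum in the gas phase reads 11.4 kcal/mol at B3LYP-D3(BJ)/def2-SVP, 17.6 kcal/mol at B3LYP-D3(BJ)/def2-TZVP, 23.1 kcal/mol at M06-2X/def2-TZVP, 24.0 kcal/mol at ωB97M-V/def2-TZVP, 19.6 kcal/mol at ωB97X-D/6-311+G(d,p) and 24.4 kcal/mol at ωB97X-D/def2-TZVP.

What remains is the energy of the product against the reactant, taken level by level. The geometry's own level opens the series, and the step carries a -11.1 kcal/mol reaction energy in electronic energy between the reactant and the product, each at its lowest located minimum at B3LYP-D3(BJ)/def2-SVP in the gas phase. Next stands a 0.5 kcal/mol reaction energy in electronic energy between the reactant and the product, each at its lowest located minimum at B3LYP-D3(BJ)/def2-TZVP//B3LYP-D3(BJ)/def2-SVP in the gas phase. Then come a -2.9 kcal/mol reaction energy in electronic energy between the reactant and the product, each at its lowest located minimum at M06-2X/def2-TZVP//B3LYP-D3(BJ)/def2-SVP in the gas phase and a -1.1 kcal/mol reaction energy in electronic energy between the reactant and the product, each at its lowest located minimum at ωB97M-V/def2-TZVP//B3LYP-D3(BJ)/def2-SVP in the gas phase. The series closes with a -8.6 kcal/mol reaction energy in electronic energy between the reactant and the product, each at its lowest located minimum at ωB97X-D/6-311+G(d,p)//B3LYP-D3(BJ)/def2-SVP in the gas phase and a -0.1 kcal/mol reaction energy in electronic energy between the reactant and the product, each at its lowest located minimum at ωB97X-D/def2-TZVP//B3LYP-D3(BJ)/def2-SVP in the gas phase. By experiment, the equilibrium between an allylic sulfoxide and its sulfenate usually lies on the side of the sulfoxide.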